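How far along its path does the saddle point of this step lie, and how does that compare with other steps of its kind?

Start at the reactant end of the path, with every bond still as drawn in the open chain. The reaction, with labels on the reacting atoms, is `COC(=O)[C:1](=[CH2:6])/[CH:8]=[CH:5]/COC/[CH:9]=[CH:3]/Cl>>COC(=O)[C:1]1=[CH:8][C@H:5]2COC[C@@H:9]2[C@@H:3](Cl)[CH2:6]1`. As drawn, from left to right, this step is an intramolecular Diels-Alder reaction.

Let us walk along that chain atom by atom. The reactant `[CH2:6]=[C:1](/[CH:8]=[CH:5]/COC/[CH:9]=[CH:3]/Cl)C(=O)OC` is a single open molecule, and both reacting parts sit in it. One end holds the diene, the four-carbon stretch C6, C1, C8 and C5, with a double bond between C6 and C1, a single bond between C1 and C8, and a double bond between C8 and C5. The other end holds the double bond between C9 and C3. Three atoms link the two parts as a tether: from C5 comes a methylene group, then an oxygen, then a second methylene group, which ends on C9.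

Now the groups at the reacting atoms. C6 is a methylene end with no substituent. C1 carries the methyl ester group through its carbonyl carbon. C8 carries one hydrogen. C5 carries one hydrogen and the tether. At the other double bond, C9 carries one hydrogen and the tether, and C3 carries one hydrogen and a chlorine atom. The ester thus stands on an inner carbon of the diene, and the chlorine stands on the alkene carbon that does not bear the tether.

Which bonds change? Two bonds form. C6-C3 is a new bond that joins the methylene end to the carbon bearing chlorine, and C5-C9 is a new bond that joins the two carbons bearing the tether. C6-C1 drops to a single bond, C8-C5 drops to a single bond, and C3-C9 drops to a single bond. C1-C8 rises to a double bond.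

The product `COC(=O)[C:1]1=[CH:8][C@H:5]2COC[C@@H:9]2[C@@H:3](Cl)[CH2:6]1` has two rings, a six-membered one of carbon atoms and a five-membered one holding the oxygen, and they share one bond. Walking round the carbon ring gives C1, C8, C5, C9, C3, C6 and back to C1. The shared bond is C5-C9, and these two carbons and the three tether atoms make up the oxygen ring. The ester stays on C1, the chlorine stays on C3, and C5, C9 and C3 are stereocentres with their configurations drawn.

A bond's progress is the share made of its change in Wiberg bond order from end to end of the path; the energies, electronic, in the gas phase, at B3LYP-D3(BJ)/def2-SVP, count from the minimum at the reactant end of the path. The step has a barrier of 22.3 kcal/mol and a reaction energy of -37.2 kcal/mol. At the saddle point C6-C3 measures 2.30 Å (bond order 0.33) and C5-C9 measures 2.22 Å (bond order 0.31). On the mean the two forming bonds have come 33% of their way at the saddle point; the 166 steps of its class computed alike show a median of 35%, eight of ten between 33% and 38%: this step lies at the lower edge of that span, within a point of its end. These steps split at their median reaction energy, -36.3 kcal/mol: the more downhill half has its saddle points at a median of 34%, the other half at 37%: in this class the bonds have come less far at the saddle points of the more downhill steps; this step is of the more downhill half. Three classes, computed alike and ordered by their median reaction energies, each with that median and, behind it, the median of how far the bonds have come at its saddle points: this step's own class, 166 steps: -36.3 kcal/mol, 35%; 90 steps of the kind a [3,3]-sigmatropic rearrangement of an allylic imidate to an amide (the Overman type): -19.1 kcal/mol, 45%; 45 steps of the kind a loss of dihydrogen from a cyclohexa-1,4-diene to an arene: -3.4 kcal/mol, 47%. In this step's class the bonds have come within 3 points of the class's median in eight of ten or more of the steps: so much to allow for on a next step of the class; less far the more downhill that next step is.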